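Let me work this one by hand, one commitment after another. I begin with what is drawn. There are two molecules. One is `N=C(N)N`, with labels `N[C:5](=[NH:7])[NH2:6]`. Its central carbon C5 holds three nitrogens. N7 is tied to it by a double bond and carries one hydrogen. N6 is an amino nitrogen on a single bond. The third nitrogen is an amino group too and is unlabelled. The second molecule is `CC#CC`, with labels `C[C:9]#[C:1]C`. C9 and C1 share a triple bond, and each carries a methyl group. The two molecules are drawn apart.

An atom keeps its label through the whole chain. Among like atoms of a molecule, which one carries a label on is our convention, no finding. From the first structure to the last, by the labels: C9-C5, C1-N6 and C1-N7 are there at the end and were not at the start; C5-N6 was there at the start and is not at the end.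

Which of these changes belongs to which step? What molecule stands between the two steps? How high is each barrier, and how far has each bond come at its saddle point?

I take the first step. In step 1 C9-C5 and C1-N6 form and C5-N6 breaks. I read that on the drawing. The amino nitrogen N6 sits on C5 in the reactant and on C1 in the product. C5 gets the alkyne carbon C9 in its place. The atoms C5, N6, C1 and C9 are the reacting atoms, and at the transition state they form a ring of four atoms. The product is `[H]/N=C(N)/C(C)=C(/C)N`, with labels `[H]/[N:7]=[C:5](N)/[C:9](C)=[C:1](/C)[NH2:6]`. I check it atom by atom. C5 keeps its double bond to N7 and its unlabelled amino group, and it now holds C9. C9 carries a methyl group and a double bond to C1. C1 carries a methyl group and the amino nitrogen N6. It is one open chain. C9-C1 is drawn triple in the alkyne and double here.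

Now I need energies, and their terms come in front.

What is given here are electronic energies, without zero-point or thermal corrections, at B3LYP-D3/TZVP in the gas phase, and a barrier counts from the side before its step, each molecule optimised on its own. From the RGD1 data set come the energies, at B3LYP-D3/TZVP; from us the bond orders and charges, at B3LYP-D3(BJ)/def2-SVP on its geometries; the set tied each saddle point to its reaction by a trained classifier and reports no path followed from any of them at a DFT level.

How high is the barrier? The computed value is a barrier of 61.0 kcal/mol for step 1. Beside it stands a reaction energy of -30.8 kcal/mol for step 1. The way back has a reverse barrier of 91.9 kcal/mol for step 1.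

How does the four-atom ring look at the saddle point? The optimised structure has lengths of 1.80 Å for C9-C5 and 2.01 Å for C1-N6 and 1.52 Å for C5-N6 at the saddle point of step 1. For bond orders I need a definition: by bond order is meant the Wiberg bond order in the IAO basis, by charge the IAO charge, at B3LYP-D3(BJ)/def2-SVP on the data set's geometries. The two forming bonds show up as C9-C5 with a bond order of 0.53 at the saddle point of step 1 and C1-N6 with a bond order of 0.39. The breaking bond appears as C5-N6 with a bond order of 0.86, and the alkyne bond as C9-C1 with a bond order of 2.11. I commit to this step and move on.

The second step has one molecule on each side. In its reactant the atoms N7, C5, C9 and C1 stand in a row, with a double bond between N7 and C5 and a double bond between C9 and C1. In step 2 C1-N7 forms. That bond ties the two outer atoms of the row, so a ring closes. The product is `CC1=C(N)NC1(C)N`, with labels `C[C:9]1=[C:5](N)[NH:7][C:1]1(C)[NH2:6]`. The ring has four members: C9, C5, N7 and C1. The double bonds are redrawn. C9-C1 drops to a single bond. C5-N7 drops to a single bond. C5-C9 rises to a double bond. C1 now holds four single bonds, to its methyl group, to N6, to N7 and to C9. C5 keeps the unlabelled amino group outside the ring.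

How high is this barrier? In the calculation it comes out as a barrier of 43.4 kcal/mol for step 2. The step's energy balance is a reaction energy of 25.3 kcal/mol for step 2. In the reverse direction stands a reverse barrier of 18.1 kcal/mol for step 2.

At the saddle point of the second step the reacting atoms form a ring of four atoms. The new bond is caught as C1-N7 at 2.15 Å at the saddle point of step 2 and as C1-N7 with a bond order of 0.37. The three redrawn bonds show C9-C1 with a bond order of 1.08, C5-C9 with a bond order of 1.40 and C5-N7 with a bond order of 1.36.

The last side is reached. Now I lay the two steps end to end.

The numbers do not say that a molecule would take this road: the data set holds each step as an entry of its own, and the joining is ours: one entry's product is the next entry's reactant, and its energies in the two entries agree within 0.05 kcal/mol.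

The first group of numbers is about the top of this road. No point of this chain lies higher than the saddle point of step 1, 61.0 kcal/mol above the starting molecules. Step 1 has the largest barrier, 61.0 kcal/mol, which is also the largest rise to any later saddle point: judged by electronic energy, it is the slowest step of this chain.

The second group is about the bottom line and the bookkeeping behind it. This chain ends 5.5 kcal/mol below the starting molecules. For the bookkeeping: step 2's barrier, 43.4 kcal/mol, is counted from the product of step 1, which lies 30.8 kcal/mol below the starting molecules: so the saddle point of step 2 lies 12.6 kcal/mol above the starting molecules.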